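`C/[N+:3]([CH2-:4])=[CH:9]/C.C[CH:2]=[CH2:1]>>C[N:3]1[CH2:4][CH2:1][C@H:2](C)[C@@H:9]1C`

`C/[N+:3]([CH2-:4])=[CH:9]/[C:7](C)=O.C[CH:2]=[CH2:1]>>C[N:3]1[CH2:4][CH2:1][C@@H:2](C)[C@H:9]1[C:7](C)=O`

The two reactions drawn here belong to one class: read from left to right, each is a 1,3-dipolar cycloaddition of an azomethine ylide to an alkene.

The single change between the two structures is the group on C9, an atom that takes on a new bond in the reaction: a methyl group in the methyl member, and an acetyl group, attached through its carbonyl carbon C7, in the acetyl member. In both members the azomethine ylide is built on the three atoms C4, N3 and C9. C4 is a methylene end with a formal negative charge, N3 bears a methyl group and a formal positive charge, and C9 carries one hydrogen and is joined to N3 by a double bond. The alkene in both members is propene, its double bond lying between C2, which carries a methyl group, and the terminal carbon C1. Two new bonds form, C9-C2 and C4-C1, and no bond is drawn as breaking. C2-C1 drops to a single bond, and C9-N3 drops to a single bond. Each product is a neutral pyrrolidine, a five-membered ring of N3, C4, C1, C2 and C9, with methyl groups on N3 and C2 and the varied group still on C9.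

Two barriers that lie 1.0 kcal/mol or less apart count as too close to call; a barrier means, for both members, the height above the separated molecules; one set of geometries, from B3LYP-D3(BJ)/def2-SVP, serves both levels; the numbers compared are electronic energies in the gas phase. At M06-2X/def2-TZVP the calculation gives 2.7 kcal/mol for the methyl member and 5.6 kcal/mol for the acetyl member: the methyl member has the lower barrier, by 2.9 kcal/mol. The methyl member's barrier stands at 3.1 kcal/mol and the acetyl member's at 6.0 kcal/mol at ωB97M-V/def2-TZVP: the two lie 2.9 kcal/mol apart, and the methyl member has the lower barrier. The change from M06-2X/def2-TZVP to ωB97M-V/def2-TZVP moves the methyl member's barrier by +0.4 kcal/mol and the acetyl member's by +0.4 kcal/mol: taken as the acetyl member's barrier less the methyl member's, the gap is +2.9 kcal/mol before the change and after, the same to the tenth. For the 128 pairs counted in this class, which 141 reactions make up, barriers move by 0.2 kcal/mol in the median, gaps by 0.2 kcal/mol, each taken without its sign; in eight of ten pairs the gap moves by 0.4 kcal/mol at most; the order that is called at M06-2X/def2-TZVP, in 89 pairs, stands at ωB97M-V/def2-TZVP in 85, is turned round in none and is too close to call in 4; this pair is among those counted. As for a further pair of this class, carry the gap over from M06-2X/def2-TZVP to ωB97M-V/def2-TZVP unchanged and allow 0.4 kcal/mol, which covers eight cases of ten; a single barrier moves no further here than a gap: 0.2 kcal/mol in the median against 0.2 kcal/mol; what is counted is what the change of level does to a pair's gap, not the error of either level. This pair's gap moves by 0.0 kcal/mol, within the allowance of 0.4 kcal/mol; and the order stands: the lower barrier is the methyl member's at M06-2X/def2-TZVP and at ωB97M-V/def2-TZVP.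

How often such an estimate holds was counted on some computed cases of the class; for further cases it may hold less often.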